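What could the forecaster see? The structures, the bonds that change, the level and the medium. It saw no number of the calculation. I start where it started, with the drawing. The reaction as drawn is `[BH3-:6][NH3+:7].C/[N:3]=[CH:9]/c1cccc(Cl)c1>>[BH2:6][NH2:7].C[NH:3][CH2:9]c1cccc(Cl)c1`. The step drawn here, read from left to right, is a transfer of two hydrogens from an amine borane to an imine. Partner A is `[BH3-:6][NH3+:7]`, which bears H6, N7, B6 and H7, and partner B is `C/[N:3]=[CH:9]/c1cccc(Cl)c1`, which bears N3 and C9. I read the atoms one by one. B6 carries H6, and N7 carries H7. N3 carries a methyl group and is double-bonded to C9. C9 carries the chlorinated aryl ring. H6-C9 and H7-N3 form. H7-N7 and B6-H6 break. C9-N3 drops to a single bond. That is all the drawing gives me.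

Now the forecast. The forecaster reasoned that H6 was hydridic and would go to the electrophilic carbon C9. It thought H7 was protic and would move to N3. The forecaster expected the motion of H6 to lead and the proton to follow. It reasoned that H6-C9 would be partly formed at the transition state. It expected H7-N7 to be only slightly stretched there. It guessed a length for each of these two bonds. The forecaster reasoned that conjugation of the imine with the aryl ring would stabilise partner B, so the barrier should not be trivially small. It guessed a figure for the barrier from there. The forecaster expected a clearly exothermic reaction because two strong bonds would form. It concluded that the transition state should be central.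

I go to the calculation now, one item at a time. I begin with the frontier orbitals. I note the HOMO of partner A at -7.4 eV at B3LYP-D3(BJ)/def2-SVP and the LUMO of partner B at -1.6 eV at B3LYP-D3(BJ)/def2-SVP. The gap from the HOMO of partner A to the LUMO of partner B at B3LYP-D3(BJ)/def2-SVP, 5.8 eV, is smaller than the gap from the HOMO of partner B to the LUMO of partner A at B3LYP-D3(BJ)/def2-SVP, 6.9 eV.

Next, the geometry. I want a yardstick for the new bond on carbon. I take H6-C9 measuring 1.11 Å at the product end of the path. The optimised structure has H6-C9 measuring 1.63 Å at the transition state. The forecast of 1.45 Å for H6-C9 is 0.18 Å shorter than the calculated value.

I move to the bond that H7 leaves. I begin from H7-N7 measuring 1.04 Å at the reactant end of the path. The calculation arrives at H7-N7 measuring 1.31 Å at the transition state. The forecast of 1.14 Å for H7-N7 is 0.17 Å shorter than the calculated value.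

Two more bonds remain to be placed. For the bond on boron I note B6-H6 measuring 1.23 Å at the reactant end of the path. The optimised structure also has H7-N3 measuring 1.27 Å at the transition state and B6-H6 measuring 1.34 Å.

I need one more definition before I go on. By bond order is meant the Wiberg bond order in the IAO basis, by charge the IAO charge, at B3LYP-D3(BJ)/def2-SVP. How many stages does the change take? Along the path the bonds change in one stage. How far has each bond come? H7-N3 has covered 46% of the way to its product bond order at the transition state. H6-C9 has covered 29% of the way to its product bond order. The blind forecast that H6 would lead and the proton follow does not hold: H7-N3 is further along than H6-C9. At the transition state, H7-N7 and H7-N3 are about equally far along. The four forming and breaking bonds have made 39% of their change in bond order on average at the transition state. The blind forecast that the transition state would be central does not hold: this is an early transition state.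

Now the energy. The level is PBE0-D3(BJ)/def2-TZVP//B3LYP-D3(BJ)/def2-SVP in the gas phase and the energies are given in electronic energy, unless something else is named; a barrier is counted from the separated molecules. I take the two ends of the step first. The whole step carries a reaction energy of -24.4 kcal/mol in electronic energy between the separate, relaxed molecules of the two sides at PBE0-D3(BJ)/def2-TZVP//B3LYP-D3(BJ)/def2-SVP in the gas phase. A surrounding medium is my next question. Going from the gas phase to the SMD (solvation model based on density) continuum model of toluene at B3LYP-D3(BJ)/def2-SVP, in electronic energy, raises the barrier, counted from the separated molecules, by 5.2 kcal/mol. Going from the gas phase to the SMD (solvation model based on density) continuum model of acetonitrile at B3LYP-D3(BJ)/def2-SVP, in electronic energy, raises the barrier, counted from the separated molecules, by 10.0 kcal/mol. How high is the saddle point itself, method by method? Keeping the structures of the saddle point and of the minima on both sides as B3LYP-D3(BJ)/def2-SVP gave them, the barrier in electronic energy above the separated molecules in the gas phase is 6.8 kcal/mol at B3LYP-D3(BJ)/def2-SVP, 10.9 kcal/mol at B3LYP-D3(BJ)/def2-TZVP, 13.8 kcal/mol at ωB97M-V/def2-TZVP, 8.8 kcal/mol at ωB97X-D/def2-SVP and 7.8 kcal/mol at PBE0-D3(BJ)/def2-TZVP. The blind forecast of 24.0 kcal/mol for the barrier in electronic energy above the separated molecules at PBE0-D3(BJ)/def2-TZVP//B3LYP-D3(BJ)/def2-SVP in the gas phase lies 16.2 kcal/mol over the calculated value.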